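The forecaster could see the drawn structures, the bonds that change, the level and the medium; it could see no number of the calculation. The reaction as drawn is `c1cc(ccc1[C@@H](C#C[C@@:9](OCC(F)(F)F)([O-:10])[NH2+:2]CCC)O)OCc1ccccc1.c1ccc[nH:6][c:8]1=[O:5]>>c1([C@H](O)C#C[C@:9]([NH:2]CCC)([OH:10])OCC(F)(F)F)ccc(cc1)OCc1ccccc1.[n:6]1[c:8](cccc1)[OH:5]`. What happens here is a proton relay via 2-pyridone which converts a zwitterionic tetrahedral adduct into the neutral form. In the substrate, C9 is a tetrahedral carbon with four different groups: N2, O10, a trifluoroethoxy group and an alkynyl chain. N2 carries a propyl group and a formal positive charge, and O10 carries a formal negative charge. In the pyridone, H6 is bonded to the ring nitrogen N6, and O5 is doubly bonded to C8, the neighbour of N6. Two bonds form, O10-H6 and H2-O5, and two break, N2-H2 and N6-H6. In the products N2 and O10 carry no formal charge, O10 bears the former H6, O5 bears the former H2, and N6 is no longer bonded to hydrogen.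

The forecaster reasoned that the separated charges should make the reactant very high in energy in the gas phase. It thought that only the pyridone bridge could stabilise them. The forecaster judged that the trifluoroethoxy and alkynyl groups would temper the alkoxide only a little. It argued that neutralising both charges should release a great deal of energy, even after the supposed cost of what it mistook for the less favourable tautomer of the pyridone; in the gas phase the isolated hydroxy form is in fact slightly the more stable one. The forecaster concluded that the barrier should be set by a very shallow reactant well. It reasoned that the shift of H6 to the strongly basic O10 should be what the barrier was mostly about. In the forecaster's view the contact between N6 and O10 would be very short and compressed in the reactant, so H6 should sit near the middle at the saddle point. It expected N6-H6 to be clearly stretched there. It expected O10-H6 to be only slightly longer than N6-H6.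

Both energies and geometries were produced by OrbMol v2, a neural network potential. Energies are gas-phase electronic energy, counted from the minimum at the start of the path; at the start of the path the molecules form one complex. The calculation puts the step at a barrier of 4.4 kcal/mol. The blind forecast of 3.0 kcal/mol for the barrier proved 1.4 kcal/mol too low. Only one starting arrangement and conformer of the partners was followed.

The geometry comes next, beginning with H2. The reactant has N2-H2 of length 1.04 Å at the path's reactant end. The saddle point shows an N2-H2 distance of 1.09 Å in the transition state and H2-O5 at 1.54 Å in the transition state. Then comes H2-O5 at 0.99 Å at the path's end. Wiberg bond orders were computed with GFN2-xTB. Around H2 the saddle point has N2-H2 with a bond order of 0.72 at the transition state and H2-O5 with a bond order of 0.17. Around H6 the same structure has O10-H6 with a bond order of 0.50 and N6-H6 with a bond order of 0.36. The carbon-oxygen bonds at the two reacting oxygens show O10-C9 with a bond order of 1.12 and O5-C8 with a bond order of 1.36.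

The lengths around H6 remain. On the oxygen side, the computed saddle point has an O10-H6 length of 1.16 Å in the transition state. The forecast of 1.28 Å for O10-H6 proved 0.12 Å too long. The product has an O10-H6 distance of 0.99 Å at the end of the path. H2-O5 at the saddle point, 1.54 Å, is longer than O10-H6, 1.16 Å. On the nitrogen side, the reactant has N6-H6 at 1.05 Å at the path's reactant end, and the saddle point has an N6-H6 separation of 1.34 Å at the saddle. The guess of 1.22 Å for N6-H6 proved 0.12 Å too short. The potential approximates ωB97M-V in def2-TZVPD. To match DFT on similar steps, the energy of the saddle point was lowered by three tenths of a kcal/mol. Electronic energies contain no zero-point energy, and a hydrogen moves in this step. Not drawn is a hydrogen bond at the start and at the transition state, from a hydroxyl hydrogen of the substrate to O5.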